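Molecule A, `c12nc(sc1c[c:3](cc2)[C:4]([N:1]1[C@@H:5](SC[CH2:2]1)CC)=[O:6])-c1c(cc(cc1)CN1CC(C1)C(O)=O)F`, is built on a five-membered thiazolidine ring, in which sulfur stands between C5 and a methylene that leads to C2, and N1 closes the ring between C2 and C5. An ethyl group sits on C5. From N1 the carbonyl carbon C4 leads to C3 in the benzene part of a benzothiazole, and the thiazole part of that fused system carries a fluorophenyl ring, which is linked through a methylene to the nitrogen of a four-membered azetidine ring bearing a carboxylic acid group. Molecule B, `C(c1cc(NC(Nc2ccc(cc2)/C(C)=[CH:10]/[C:12](=[O:9])[N:11]2[CH2:8][C@@H](C)O[C@@H]([CH2:7]2)C)=O)ccc1Cl)(F)(F)F`, is built on a six-membered morpholine ring, with N11 opposite the ring oxygen and a methyl group on each ring carbon beside that oxygen. From N11 the carbonyl carbon C12 leads to the alkene carbon C10, whose partner bears a methyl group and a benzene ring; a urea at the para position of that ring connects it to a second benzene ring carrying chlorine and a trifluoromethyl group. In each the step is a turn about the carbon-nitrogen bond of a tertiary amide. At the moving part, both nitrogens lie in a ring and carry a carbonyl group, with O6 on C4 and O9 on C12. The neighbours differ: N1 has the ethyl-bearing C5 and the methylene C2, whereas N11 has two methylene carbons, C7 and C8. C4 carries an aromatic carbon, whereas C12 carries an alkene carbon. A neural network potential named OrbMol v2 supplied both geometries and energies. The two forms of each amide are told apart by the ring neighbour of nitrogen that stands beside the carbonyl oxygen. The side of O6 of molecule A is held by C5 in the starting form and by C2 in the final form. C4-N1 of molecule A moves from 1.37 Å through 1.44 Å at the top of the barrier to 1.39 Å. A turn about C4-C3 of molecule A comes with the motion. Values are gas-phase electronic energy, counted from the starting form. The thiazolidine amide passes over an 11.5 kcal/mol barrier for molecule A. A single starting conformer stands behind each barrier. End minus start of molecule A is 0.4 kcal/mol, too little to call one the lower. In the starting form C8 of molecule B stands on the side of O9, and in the final form C7 does. C12-N11 of molecule B reads 1.45 Å at the top of the barrier, against 1.36 Å in the starting form and 1.37 Å in the final form. The group joined through C10-C12 of molecule B turns as well. The morpholine amide makes a climb of 16.5 kcal/mol to the saddle point for molecule B. The potential imitates ωB97M-V with def2-TZVPD. Counted from the start, the final form of molecule B is 1.3 kcal/mol higher. A single way over the top was located per molecule, and others may exist. The comparison sets the thiazolidine amide beside the morpholine amide. The barrier of molecule B is 5.0 kcal/mol higher than that of molecule A. Beyond these amide groups, molecule A carries the azetidine acid and molecule B the urea with its chlorinated ring. The molecules differ in more than the groups next to the axis.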